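In `C[C:9]#[N+:4][S-:2].CO[C@@H](C)[CH:7]=[O:5]>>CO[C@@H](C)[C@@H:7]1[C:9](C)=[N:4][S:2][O:5]1`, a methyl group sits on C9 of the nitrile sulfide, and the aldehyde carbon C7 carries one hydrogen and stands next to a stereocentre bearing a methoxy group and a methyl group. The step drawn here, read from left to right, is a 1,3-dipolar cycloaddition of a nitrile sulfide to a carbonyl group. This way round is one of two ways in which these two partners could add; calculation alone does not settle which way such partners take in an experiment. The nitrile sulfide is an open chain of C9, N4 and S2, with a triple bond between C9 and N4, a formal positive charge on N4 and a formal negative charge on S2. In the aldehyde, C7 is doubly bonded to O5. The new bond C9-C7 forms between the nitrile carbon and the aldehyde carbon, and the new bond S2-O5 forms between the sulfur end and the carbonyl oxygen. These two bonds close a five-membered ring. C7-O5 drops to a single bond. C9-N4 is drawn as a double bond in the product, where N4 and S2 carry no formal charge. C7 is a new stereocentre there, drawn with a defined configuration. As its zero a barrier has the separated molecules; the barriers told here are electronic energies, all at B3LYP-D3(BJ)/def2-SVP; no structure was relaxed in a solvent model: each such model acts on the gas-phase geometries as they are. For this step a barrier of 9.5 kcal/mol in the gas phase stands beside one of 15.1 kcal/mol in a conductor-like polarizable continuum model of acetonitrile, and the shift is +5.6 kcal/mol. In the class as counted, 49 steps, the median of the shifts is +3.8 kcal/mol, and +2.1 kcal/mol to +5.4 kcal/mol is the span of eight in ten; this step does not belong to those counted and lies above that span; most steps with a note of their own were left out of such counts, and so was this one. As for a further step of this class, add 3.8 kcal/mol to its barrier in the gas phase to estimate the one in the conductor-like model of acetonitrile; the margin on that is 1.7 kcal/mol, the farthest that the span runs from its median; the margin is as wide as the shift scatters in the class and says nothing of a model's accuracy. Worked through for this step, 9.5 kcal/mol plus 3.8 kcal/mol equals 13.3 kcal/mol; computed in the conductor-like model of acetonitrile, the barrier is 15.1 kcal/mol, so that 1.8 kcal/mol lies between the two, outside the margin; without the 3.8 kcal/mol of the rule the gap is 5.6 kcal/mol.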